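Start with the bonds that have to be made and broken in `N#CC[C:3]1=[C:7](Cl)[CH2:2][C:4](=[O:5])[CH2:1]1>>N#CC[C:3]([C:7](Cl)=[CH2:2])=[CH2:1].[C-:4]#[O+:5]`. Which ones break? C2-C4 and C1-C4, the two ring bonds that hold C4 to its carbon neighbours. Which ones are made? No connection appears between atoms that were apart in the reactant; what you get instead are changes of order. C2-C7 rises to a double bond. C3-C1 rises to a double bond. C7-C3 drops to a single bond. And C4-O5, a double bond as drawn, ends as the triple bond of carbon monoxide.

Now read the reactant, `N#CC[C:3]1=[C:7](Cl)[CH2:2][C:4](=[O:5])[CH2:1]1`, atom by atom. It is a five-membered ring: C3 is joined to C7, C7 to C2, C2 to C4, C4 to C1, and C1 back to C3. C4 is the carbonyl carbon, and O5 is its oxygen. C1 and C2 are the two ring methylene groups, one on each side of C4. C7 carries the chlorine, and C3 carries a methylene group that bears the cyano group. Which atoms carry no change? The cyano group and its methylene stand outside the list of changing bonds, and so does the carbon-chlorine bond.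

What leaves? C4 and O5 go off as one small molecule, `[C-]#[O+]`, and the ring is gone with them. What stays? The other four ring atoms open into a chain, running C1, C3, C7, C2. That is the diene `[CH2:2]=[C:7](Cl)[C:3](=[CH2:1])CC#N`, with methylene ends at C1 and C2, the chlorine still on C7 and the cyano side chain still on C3. So one carbon-carbon double bond goes in, and two come out.

How high is the saddle point for this change?

Each number in a solvent rests on single points at the gas-phase geometries, in electronic energy at B3LYP-D3(BJ)/def2-SVP, and is set against the gas phase; the barrier is counted from the minimum at the reactant end of the path; up to 0.5 kcal/mol counts as about the same. For this ring opening the calculation finds a barrier of 54.7 kcal/mol in the gas phase. In acetonitrile the conductor-like model raises the barrier by 2.6 kcal/mol and SMD raises it by 4.7 kcal/mol. In toluene the conductor-like model raises the barrier by 1.5 kcal/mol and SMD raises it by 3.6 kcal/mol. In the conductor-like model the barrier comes out 1.1 kcal/mol higher in acetonitrile than in toluene. The charges are IAO charges. The labelled atoms as drawn are the ring atoms C1, C2, C3, C4 and C7 and the carbonyl oxygen O5: at them C2-C4 and C1-C4 break, C2-C7 and C3-C1 rise to double bonds, C7-C3 drops to a single bond, and C4-O5 ends as the triple bond of carbon monoxide. The labelled atoms bear 0.38 e less charge, whatever its sign, at the transition state than at the reactant end of the path. Take 100 steps computed alike whose labelled atoms bear over 0.10 e less charge, signs aside, at the transition state: acetonitrile in the conductor-like model lowers the barrier in 31 of them, leaves it about the same in 35 and raises it in 34; this step is among the 34 with the higher barrier; in SMD acetonitrile raises this step's barrier.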